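`O=c1o[cH:7][cH:4][cH:8][c:2]1F.O=[N+]([O-])c1ccc([C:6]#[CH:9])cc1>>O=C1O[C@@H:7]2[CH:4]=[CH:8][C@@:2]1(F)[C:6](c1ccc([N+](=O)[O-])cc1)=[CH:9]2`

`O=c1o[cH:7][cH:4][cH:8][c:2]1F.[CH:6]#[CH:9]>>O=C1O[C@H:7]2[CH:4]=[CH:8][C@:2]1(F)[CH:6]=[CH:9]2`

Each of the two reactions drawn here, read from left to right, is a Diels-Alder reaction of a 2-pyrone with an alkyne.

Same in both reactions: the pyrone, a six-membered lactone ring with one ring oxygen, a carbonyl carbon and a fluorine on the carbon beside that carbonyl. Its other four ring carbons, read from the fluorine end, are C2, C8, C4 and C7. C2 carries the fluorine, C7 is bonded to the ring oxygen, and C8, C4 and C7 each carry a hydrogen. That stretch is the diene, drawn with double bonds C2-C8 and C4-C7. The partner is an alkyne with the triple bond C6-C9 and a hydrogen on C9 in both members.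

Bonds, the same for both members: C2-C6 and C7-C9 form, and no bond breaks as drawn. C2-C8 and C4-C7 drop to single bonds, C8-C4 rises to a double bond, and C6-C9, triple in the alkyne, is a double bond in the product.

The one change is the group on C6. In the 4-nitrophenyl member, C6 carries a phenyl ring with a nitro group at its para position. In the hydrogen member, C6 carries a hydrogen, so the alkyne is acetylene itself. The group stands directly on a reacting atom: C6 gains the new bond C2-C6.

Both products are bicyclic lactones. The bridgeheads are C2, still with its fluorine, and C7, still with its hydrogen. Three two-atom bridges join them: the double bond C8-C4, the double bond C6-C9 with the varied group on C6, and the carbonyl carbon with the ring oxygen.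

The zero of both barriers is the separated molecules; no lower barrier is named where the two lie within 1.0 kcal/mol; no structure is optimised anew for either level: the geometries are those of B3LYP-D3(BJ)/def2-SVP; all barriers here are electronic energies in the gas phase.

At B3LYP-D3(BJ)/def2-SVP, the 4-nitrophenyl member has a barrier of 13.7 kcal/mol and the hydrogen member one of 17.4 kcal/mol: the two lie 3.7 kcal/mol apart, and the 4-nitrophenyl member has the lower barrier.

At B3LYP-D3(BJ)/def2-TZVP one finds a barrier of 17.9 kcal/mol for the 4-nitrophenyl member and of 20.5 kcal/mol for the hydrogen member: the 4-nitrophenyl member has the lower one, by 2.6 kcal/mol.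

Going from B3LYP-D3(BJ)/def2-SVP to B3LYP-D3(BJ)/def2-TZVP, the barrier of the 4-nitrophenyl member moves by +4.2 kcal/mol, that of the hydrogen member by +3.1 kcal/mol; taken as the hydrogen member's barrier less the 4-nitrophenyl member's, the gap is +3.7 kcal/mol at B3LYP-D3(BJ)/def2-SVP and +2.6 kcal/mol at B3LYP-D3(BJ)/def2-TZVP, a move of 1.1 kcal/mol.

Taking the counted pairs of the class together, 533 pairs of 315 reactions, the median size of a barrier's move is 3.7 kcal/mol, that of a gap's move 0.5 kcal/mol; 1.0 kcal/mol or less holds for eight of ten gaps; the order that is called at B3LYP-D3(BJ)/def2-SVP, in 344 pairs, stands at B3LYP-D3(BJ)/def2-TZVP in 296, is turned round in none and is too close to call in 48; this pair is one of those counted.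

For a further pair of this class, take the gap at B3LYP-D3(BJ)/def2-SVP as the estimate of the gap at B3LYP-D3(BJ)/def2-TZVP, usually to within 1.0 kcal/mol; a barrier by itself moves by 3.7 kcal/mol in the median, at least twice as far as a gap (0.5 kcal/mol); the 1.0 kcal/mol comes from the spread of the gaps' moves and holds nothing of the error of either level.

This pair's own move of the gap, 1.1 kcal/mol, lies beyond the 1.0 kcal/mol of eight in ten; the order of the two holds, with the 4-nitrophenyl member the lower at B3LYP-D3(BJ)/def2-SVP as at B3LYP-D3(BJ)/def2-TZVP.

How often such an estimate holds was counted on some computed cases of the class; for further cases it may hold less often.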